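Read the drawing first: `N#CC[C:10]#[N+:3][N-:1][C:9]1=[C:8]([CH3:2])CCCC1>>N#CC/[CH:10]=[N:3]/[N:1]=[C:9]1/CCCC[C:8]1=[CH2:2]`. The starting material is built on a six-membered carbon ring. Ring carbon C8 carries a methyl group, C2, and H2 is one of the hydrogens on that methyl carbon. C8 is double-bonded to its ring neighbour C9, and C9 carries the chain N1, N3, C10, with a negative charge drawn on N1 and a positive charge on N3. C10 is triple-bonded to N3 and holds a methylene group that bears a cyano group; C10 has no hydrogen of its own.

Comparing the two sides of the drawing, H2-C2 breaks and H2-C10 forms. C2-C8 rises to a double bond, C9-N1 rises to a double bond, C8-C9 drops to a single bond, and C10-N3 drops to a double bond. The step drawn here, read from left to right, is a [1,6] shift of hydrogen from a methyl group, cis to the dipole on the far carbon of the vinyl group, to the nitrile carbon of an N-vinyl nitrile imine, giving an azine. This shift is one of two rival steps of this nitrile imine, and this calculation does not show it to beat the other, ring closure to a 4H-pyrazole.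

Where does H2 sit at the saddle point? The optimised starting structure has H2-C2 at 1.11 Å at the reactant end of the path, and the azine has H2-C10 at 1.10 Å at the product end of the path. The saddle point shows 1.38 Å for H2-C10 and 1.33 Å for H2-C2 at the transition state.

Charges are IAO charges and bond orders are Wiberg bond orders in the IAO basis, at B3LYP-D3(BJ)/def2-SVP. How far has each of the two bonds to H2 come? H2-C2 has covered 48% of the way to its product bond order at the transition state, and H2-C10 has covered 46% of the way to its product bond order. In bond orders the saddle point has an H2-C2 bond order of 0.50 and an H2-C10 bond order of 0.43. H2-C2 and H2-C10 are about equally far along at the transition state, with a synchronicity of 0.98 at the transition state. Where between the two ends does this structure lie? The saddle point is central, and the path has a single stage.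

What about the carbon framework and the nitrogen chain? The saddle point carries a C2-C8 bond order of 1.27 at the transition state and a C8-C9 bond order of 1.46. On the nitrogen side it carries a C9-N1 bond order of 1.29 and an N1-N3 bond order of 1.39.

What charge does H2 carry on its way over? The calculation has a charge of 0.13 e on H2 at the reactant end of the path, and a charge of 0.13 e on H2 at the transition state. And the receiving carbon? For C10 it has a charge of -0.09 e on C10 at the reactant end of the path, and a charge of -0.01 e on C10 at the transition state.

How high is the climb to this saddle point? What follows is electronic energy at ωB97M-V/def2-TZVP on geometries from B3LYP-D3(BJ)/def2-SVP in the gas phase, with each barrier counted from the minimum at the reactant end of the path, wherever nothing else is named. The calculation arrives at a barrier that comes to 23.9 kcal/mol above the minimum at the reactant end of the path, in electronic energy at ωB97M-V/def2-TZVP//B3LYP-D3(BJ)/def2-SVP in the gas phase.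

Where does the step end? The azine lies at the close of the path, with a reaction energy that comes to -25.5 kcal/mol between the minima at the two ends of the path, in electronic energy at ωB97M-V/def2-TZVP//B3LYP-D3(BJ)/def2-SVP in the gas phase.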